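The first reactant, `O=[N+]([O-])c1ccc([C:4]#[N+:5][O-:3])cc1`, carries a linear three-atom unit made of C4, N5 and O3. C4 is attached directly to a benzene ring whose opposite position bears a nitro group; N5 is drawn with a positive formal charge and the terminal O3 with a negative one. The second reactant, `[CH2:7]=[CH:1]COC`, is a terminal alkene. C7 is its unsubstituted methylene end, and C1 carries one hydrogen and a methylene group that leads on to a methoxy group. With labels the whole change reads `O=[N+]([O-])c1ccc([C:4]#[N+:5][O-:3])cc1.COC[CH:1]=[CH2:7]>>COC[C@H:1]1[O:3][N:5]=[C:4](c2ccc([N+](=O)[O-])cc2)[CH2:7]1`.

The product `COC[C@@H:1]1[CH2:7][C:4](c2ccc([N+](=O)[O-])cc2)=[N:5][O:3]1` is a five-membered ring. In it C4 is joined to C7 and O3 is joined to C1, so the substituted alkene carbon ends up next to the ring oxygen and becomes a stereocentre. C4-C7 forms and O3-C1 forms. The bond C4-N5 drops from a triple bond to a double bond as drawn, and C7-C1 drops to a single bond. The reacting atoms form a ring of five atoms at the transition state.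

Several things are open. How many stages does the path have? Where on it does the transition state lie, and how high? At which points of the path are the two new bonds half changed?

The path is followed by bond orders and energies, and two conventions apply throughout: the charges are IAO charges and the bond orders are of Wiberg's kind, in the IAO basis, and barriers are counted from the complex of the two partners; unless something else is named they are given in electronic energy, in the gas phase, at B3LYP-D3(BJ)/def2-SVP.

On the number of stages the calculation finds that the path has a single stage. The place to look at the reactant end of the stretch is the pair of gaps between the ends of the three-atom unit and the two alkene carbons: at 2% of the stretch of the path in which the bonds change the electronic energy at B3LYP-D3(BJ)/def2-SVP in the gas phase is 11.1 kcal/mol above the complex of the two partners, with C4-C7 at 2.58 Å (bond order 0.06), O3-C1 at 2.68 Å (0.05).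

The next thing to locate is the top of the profile. According to the computed path, the transition state lies at 31% of the stretch of the path in which the bonds change, and judged by how far the bond changes have come, the transition state is early. The climb to it comes out as a barrier of 15.9 kcal/mol in electronic energy above the complex of the two partners at B3LYP-D3(BJ)/def2-SVP in the gas phase. A single-point energy on the same geometry gives a barrier of 18.0 kcal/mol in electronic energy above the complex of the two partners at ωB97M-V/def2-TZVP//B3LYP-D3(BJ)/def2-SVP in the gas phase.

Beyond the top the question of the two new bonds can be taken up. For the carbon-carbon contact, C4-C7 is half changed at 44% of the stretch of the path in which the bonds change. For the oxygen-carbon contact, O3-C1 is half changed at 57% of that stretch.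

What remains is the product side, where the same two distances and their bond orders are again the things to read, now with the energy counted on the other side of the complex: at 74% of the stretch of the path in which the bonds change the electronic energy at B3LYP-D3(BJ)/def2-SVP in the gas phase is 9.9 kcal/mol below the complex of the two partners, with C4-C7 at 1.68 Å (bond order 0.88), O3-C1 at 1.98 Å (0.62).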